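A: Here is the step as drawn: `C(CN(C[CH:7]=[CH2:1])C(SC1=C(N2C(=O)[C@H]([C@H](O)C)[C@H]2[C@H]1C)C(O)=O)=S)CO.C1C(CCCC1)[C:4]#[N+:5][O-:2]>>C1(CCCCC1)[C:4]1=[N:5][O:2][C@@H:7](CN(CCCO)C(=S)SC2=C(C(O)=O)N3C(=O)[C@@H]([C@H]3[C@H]2C)[C@H](O)C)[CH2:1]1`. The substrate has an allyl group on its thiocarbonyl nitrogen, and C7 and C1 are the two alkene carbons of that group, with C1 as the terminal methylene end. The cyclohexyl nitrile oxide brings C4, N5 and O2, and the cyclohexyl ring sits on C4.

B: What is new in the product?

A: C1-C4 forms and C7-O2 forms. The product carries a new five-membered ring with three carbons, one nitrogen and one oxygen. This is a cycloaddition of a nitrile oxide to a terminal alkene.

B: What did the blind forecast make of the height of the barrier?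

A: The forecaster was given the drawings, the changing bonds, the method and what was asked, but no number. The forecaster reasoned that the methylene group would insulate the alkene from the thiocarbonyl nitrogen. It expected no real activation of the alkene. It expected bending the linear dipole to carry the main cost of the barrier. The forecaster reasoned that the two partners might be unusually well bound before reaction. It thought the carboxylic acid and the two hydroxyl groups could hold the nitrile oxide oxygen. It expected some of that binding to be lost at the transition state, and it concluded that the barrier would go up by that loss.

B: And the forming bonds?

A: The forecaster reasoned that the unsubstituted end C1 and the larger orbital coefficient on C4 should make C1-C4 the shorter forming bond. It expected the carbon-oxygen bond at the substituted C7 to be the longer one.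

B: Now the calculation. How high is the barrier?

A: Energies and structures stem from a neural network potential named OrbMol v2. The potential stands in for ωB97M-V with def2-TZVPD. Energies and geometries both carry a correction from a small network trained on similar steps at the potential's target DFT level. Energies are gas-phase electronic energy, counted from the complex of the two partners. The calculation finds a 17.9 kcal/mol barrier. The blind guess of 17.0 kcal/mol for the barrier lies 0.9 kcal/mol under the calculated value. The start is one located arrangement of the partners, in one conformer, which need not be the lowest.

B: What about the energy of the product side?

A: The step has an energy change of -41.3 kcal/mol between the two end minima.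

B: How do the alkene bond and the two nitrile oxide bonds look at the transition state?

A: GFN2-xTB gave both the charges and the Wiberg bond orders. The computed structure shows a bond order of 1.67 for C1-C7 in the transition state, a bond order of 2.11 for C4-N5 and a bond order of 1.35 for N5-O2.

B: And the bonds being made, in the same terms?

A: There we find a bond order of 0.28 for C1-C4 and a bond order of 0.21 for C7-O2.

B: What are their lengths in the product?

A: The product side shows C1-C4 at 1.51 Å at the product end of the path and C7-O2 measuring 1.43 Å at the product end of the path.

B: And at the transition state?

A: The carbon-carbon contact comes first, with a C1-C4 separation of 2.15 Å at the saddle point. The forecast of 2.23 Å for C1-C4 is 0.08 Å longer than the calculated value. The carbon-oxygen contact shows a C7-O2 separation of 2.23 Å at the transition state. The forecast of 2.40 Å for C7-O2 is 0.17 Å longer than the calculated value.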